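Chloro member: `Cl[C:7]([CH:8]=[C:1]=[O:5])=[O:6].COC(OC)[CH:9]=[O:10]>>COC(OC)[C@H:9]1[O:6][C:7](Cl)=[CH:8][C:1](=[O:5])[O:10]1`. Methyl member: `C[C:7](=[O:6])[CH:8]=[C:1]=[O:5].COC(OC)[CH:9]=[O:10]>>COC(OC)[C@H:9]1[O:6][C:7](C)=[CH:8][C:1](=[O:5])[O:10]1`. The pair shown is made of two reactions of a single class: from left to right as drawn, a [4+2] cycloaddition of an alpha-oxoketene with a carbonyl compound to a 1,3-dioxin-4-one each time.

The single change between the two is the group on C7: a chlorine atom in the chloro member, a methyl group in the methyl member. On the left-hand side of each reaction stand two molecules. One holds the chain O5, C1, C8, C7, O6: the ketene carbon C1 is double-bonded to O5 and to C8, and C8 is joined to the carbonyl carbon C7, which is double-bonded to O6 and carries the changed group. The other, in both members, is an aldehyde whose carbon C9 is double-bonded to O10 and bonded to a carbon with two methoxy groups. On the right-hand side stands one molecule with a six-membered ring. Its ring runs O6, C7, C8, C1, O10, C9 and back to O6. The new bonds are O6-C9 and C1-O10. No bond is gone outright: O6-C7, C8-C1 and C9-O10 each drop to a single bond, and C7-C8 rises to a double bond. The changed group stands on C7 on both sides, directly on an atom whose bonds change, and next to O6 and C8.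

Either member's reaction energy is a difference between the separate, relaxed molecules of the two sides: right-hand side less left-hand side; the structures of reactants and products were optimised once, in the gas phase, and both media use them; the four reaction energies are electronic energies, computed at B3LYP-D3(BJ)/def2-SVP; lower means further towards the negative; at 1.0 kcal/mol or less apart, two reaction energies are too close to call. In the gas phase, -23.0 kcal/mol is computed as the reaction energy of the chloro member, -35.4 kcal/mol as that of the methyl member: the methyl member is lower in reaction energy by 12.4 kcal/mol. The chloro member's reaction energy in a conductor-like polarizable continuum model of acetonitrile amounts to -21.8 kcal/mol, the methyl member's to -34.1 kcal/mol; the methyl member's reaction energy is the lower of the two, by 12.3 kcal/mol. Run the methyl member's reaction forwards and the chloro member's backwards, on paper: the energy of that exchange is the methyl member's reaction energy less the chloro member's. Between the gas phase and the conductor-like model of acetonitrile the shifts in reaction energy are +1.2 kcal/mol for the chloro member, +1.3 kcal/mol for the methyl member; the difference reads -12.4 kcal/mol in the gas phase and -12.3 kcal/mol in the conductor-like model of acetonitrile and so changes by 0.1 kcal/mol. For 824 pairs from 468 reactions of the class, this change of medium shifts a reaction energy by 1.7 kcal/mol and the difference within a pair by 0.5 kcal/mol, median sizes; in eight pairs out of ten the difference changes by at most 1.1 kcal/mol; a lower member is named in the gas phase in 551 pairs; in the conductor-like model of acetonitrile that member stays lower in 502, gives way in 1, and the call is too close in 48; this pair was itself counted. For a pair of the class that was not counted, carry the difference in the gas phase over unchanged; eight times out of ten the difference in the conductor-like model of acetonitrile lies within 1.1 kcal/mol of that; of the 551 ranked pairs the ranking survives in 502; one reaction energy alone shifts by 1.7 kcal/mol in the median, at least double the 0.5 kcal/mol of a difference; the counts compare one setting with the other and give no verdict on the continuum model. Carried over unchanged, this pair's difference would be off by 0.1 kcal/mol, within the 1.1 kcal/mol allowed; in the gas phase as in the conductor-like model of acetonitrile, the lower reaction energy belongs to the methyl member.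

How often such an estimate holds was counted on some computed cases of the class; for further cases it may hold less often.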